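Student: When people quote "the barrier" of a step, which number do they mean, and how can one saddle point carry several?

Tutor: Start with the bonds. Two new bonds have to be made in `O=[C:7]=[C:6](F)F.c1cc([C:2]#[CH:5])co1>>O=[C:7]1[C:6](F)(F)[CH:5]=[C:2]1c1ccoc1`: C6-C5 and C7-C2. In the ketene `O=[C:7]=[C:6](F)F`, C6 is the carbon bearing the two fluorines, and C7 is the carbon that holds the oxygen. In the alkyne `[CH:5]#[C:2]c1ccoc1`, C5 is the end carbon with the hydrogen, and C2 is the carbon bearing the five-membered oxygen ring. On the way, C6-C7 drops to a single bond, while C2-C5, drawn triple on the left, is drawn double on the right. C7 ends up joined to C6 and C2, and C5 ends up joined to C6 and C2, so a ring closes. The product `O=C1C(c2ccoc2)=CC1(F)F` holds a four-membered carbon ring.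

The step drawn here, read from left to right, is a [2+2] cycloaddition of a ketene with an alkyne to a cyclobutenone.

Now to your question. How high is the pass from the two separated molecules to the saddle point? Which kind of energy is being quoted, and from which zero? And how far does the number move when the same structures go to another level?

We need a convention before we can speak of any height: energies are given in electronic energy at ωB97M-V/def2-TZVP//B3LYP-D3(BJ)/def2-SVP in the gas phase and a barrier is counted from the separated molecules, unless something else is named. On that convention, this step has a barrier of 9.1 kcal/mol at ωB97M-V/def2-TZVP//B3LYP-D3(BJ)/def2-SVP in the gas phase, in electronic energy, above the separated molecules.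

That is one number for one saddle point. Now keep every atom where it stands and change only the method that assigns the energy. In the calculation, keeping the structures of the saddle point and of the minima on both sides as B3LYP-D3(BJ)/def2-SVP gave them, the barrier in electronic energy above the separated molecules in the gas phase is 4.8 kcal/mol at B3LYP-D3(BJ)/def2-SVP, 2.6 kcal/mol at PBE0-D3(BJ)/def2-SVP, 8.3 kcal/mol at ωB97X-D/def2-SVP, 10.2 kcal/mol at ωB97X-D/def2-TZVP and 9.1 kcal/mol at ωB97M-V/def2-TZVP. Each of these numbers belongs to the same saddle point, and each carries its level with it.

It helps to set them beside the level that produced the geometries. Take the shifts one at a time.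

Set against B3LYP-D3(BJ)/def2-SVP, PBE0-D3(BJ)/def2-SVP//B3LYP-D3(BJ)/def2-SVP lowers the barrier, counted from the separated molecules, by 2.2 kcal/mol; both barriers are in electronic energy in the gas phase. Next in line, set against B3LYP-D3(BJ)/def2-SVP, ωB97X-D/def2-SVP//B3LYP-D3(BJ)/def2-SVP raises the barrier, counted from the separated molecules, by 3.5 kcal/mol; both barriers are in electronic energy in the gas phase. And for the third, set against B3LYP-D3(BJ)/def2-SVP, ωB97X-D/def2-TZVP//B3LYP-D3(BJ)/def2-SVP raises the barrier, counted from the separated molecules, by 5.4 kcal/mol; both barriers are in electronic energy in the gas phase.

Where does the step lead once the ring has closed?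

The step carries a -71.7 kcal/mol reaction energy at ωB97M-V/def2-TZVP//B3LYP-D3(BJ)/def2-SVP in the gas phase, in electronic energy, between the minima at the two ends of the path. The calculation also gives a -70.3 kcal/mol reaction energy at B3LYP-D3(BJ)/def2-SVP in the gas phase, in electronic energy, between the minima at the two ends of the path.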